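In `C/[CH:8]=[CH:5]/[CH-:1][N+:3]#[C:2]C(F)F`, a difluoromethyl group sits on C2 and a methyl group sits on C8. The step is drawn as `C/[CH:8]=[CH:5]/[CH-:1][N+:3]#[C:2]C(F)F>>C[C@H:8]1[CH:5]=[CH:1][N:3]=[C:2]1C(F)F`. Between the two substituted carbons runs a chain of atoms. C2 is triply bonded to N3, which carries a formal positive charge. N3 is joined to C1, which carries one hydrogen and a formal negative charge. C1 is joined to C5, and C5 is doubly bonded to C8. Reading the two sides of the drawing, C2-C8 forms and closes a five-membered ring of C2, N3, C1, C5 and C8. C1-C5 rises to a double bond, C2-N3 drops to a double bond, and C5-C8 drops to a single bond. The step drawn here, read from left to right, is a 1,5-electrocyclisation of a C-vinyl nitrile ylide.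

How high is the saddle point on the way to that ring, and what energy separates the two ends of the step? With the structures held fixed, how far do those numbers differ from one level to another?

The saddle point and the minima on both sides were optimised at B3LYP-D3(BJ)/def2-SVP in the gas phase. Unless the sentence names something else, read every energy as electronic energy at B3LYP-D3(BJ)/def2-SVP in the gas phase and every barrier as measured from the reactant at its lowest located minimum. For the closure of the ring, the calculation gives a barrier of 12.1 kcal/mol at B3LYP-D3(BJ)/def2-SVP in the gas phase, in electronic energy, above the reactant at its lowest located minimum. The step as a whole carries a reaction energy of -41.0 kcal/mol at B3LYP-D3(BJ)/def2-SVP in the gas phase, in electronic energy, between the reactant and the product, each at its lowest located minimum.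

Two further levels supply single-point energies on those same optimised structures. They pair one functional with two basis sets, and the account takes them one basis set after the other. The first of them yields a barrier of 12.2 kcal/mol at M06-2X/6-31G(d)//B3LYP-D3(BJ)/def2-SVP in the gas phase, in electronic energy, above the reactant at its lowest located minimum. For the two ends of the step, it yields a reaction energy of -49.0 kcal/mol at M06-2X/6-31G(d)//B3LYP-D3(BJ)/def2-SVP in the gas phase, in electronic energy, between the reactant and the product, each at its lowest located minimum. From B3LYP-D3(BJ)/def2-SVP to M06-2X/6-31G(d)//B3LYP-D3(BJ)/def2-SVP the barrier, counted from the reactant at its lowest located minimum, moves by 0.1 kcal/mol: the two values count as about the same; both barriers are in electronic energy in the gas phase.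

The second basis set remains to be read. Here the saddle point lies at a barrier of 13.6 kcal/mol at M06-2X/def2-TZVP//B3LYP-D3(BJ)/def2-SVP in the gas phase, in electronic energy, above the reactant at its lowest located minimum. The two ends of the step are separated by a reaction energy of -45.0 kcal/mol at M06-2X/def2-TZVP//B3LYP-D3(BJ)/def2-SVP in the gas phase, in electronic energy, between the reactant and the product, each at its lowest located minimum. From B3LYP-D3(BJ)/def2-SVP to M06-2X/def2-TZVP//B3LYP-D3(BJ)/def2-SVP the barrier, counted from the reactant at its lowest located minimum, rises by 1.5 kcal/mol; both barriers are in electronic energy in the gas phase.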